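At the reactant end of the path stands `C[C@@H:9]1[NH:6][C:1](=O)[CH2:2]1`, a ring of four atoms in which C9 carries a methyl group and is bonded to both N6 and C2, while the carbonyl carbon C1 joins N6 to C2. The products are the imine `[H]/[N:6]=[CH:9]\C` and the ketene `O=[C:1]=[CH2:2]`, so the ring has to be cut into two pieces of two ring atoms each. Reading the drawn structures, two bonds break: C9-C2 breaks, and N6-C1 breaks. The two ring bonds that remain are kept inside the fragments: C9-N6 rises to a double bond in the imine, and C2-C1 rises to a double bond in the ketene. All four reacting atoms are ring atoms, and at the transition state they form a ring of four atoms.

Several things are left open by the drawings. How high is the barrier to this cleavage? Where along the bond changes does the transition state lie? How far has each of the two breaking bonds come at that point? Does the path show one stage or several?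

Two conventions are needed for what comes next. In this text, by bond order is meant the Wiberg bond order in the IAO basis, by charge the IAO charge. As for energies, unless something else is named, an energy here is an electronic energy at B3LYP-D3(BJ)/def2-SVP in the gas phase, and a barrier is counted from the minimum at the reactant end of the path.

The place to look at on the way out of the reactant is the pair of breaking ring bonds, their lengths and their bond orders. In the calculation, at 23% of the stretch of the path in which the bonds change the electronic energy at B3LYP-D3(BJ)/def2-SVP in the gas phase is 38.9 kcal/mol above the minimum at the reactant end of the path, with C9-C2 at 1.98 Å (bond order 0.84), N6-C1 at 1.41 Å (1.04).

The next thing to locate is the top of the profile. On the computed path, the transition state lies at 59% of the stretch of the path in which the bonds change. Measured on the bonds themselves, judged by how far the bond changes have come, the transition state is central. What about the two cleavages there? The optimised saddle point answers this question, as C9-C2 is further along than N6-C1 at the transition state. The progress of each bond can also be placed on the path. For the carbon-carbon cleavage, C9-C2 is half changed at 50% of the stretch of the path in which the bonds change. For the amide bond, N6-C1 is half changed at 64% of that stretch. As to the form of the profile, the path has a single stage.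

The height of the saddle point is the remaining question. The path itself has a 62.7 kcal/mol barrier in electronic energy above the minimum at the reactant end of the path at B3LYP-D3(BJ)/def2-SVP in the gas phase. A single-point energy on the same geometries yields a 65.9 kcal/mol barrier in electronic energy above the minimum at the reactant end of the path at ωB97M-V/def2-TZVP//B3LYP-D3(BJ)/def2-SVP in the gas phase.

Beyond the saddle point the same two ring bonds are again what to look at, now on the product side, where imine and ketene are coming apart. There, at 74% of the stretch of the path in which the bonds change the electronic energy at B3LYP-D3(BJ)/def2-SVP in the gas phase is 58.1 kcal/mol above the minimum at the reactant end of the path, with C9-C2 at 2.64 Å (bond order 0.08), N6-C1 at 1.84 Å (0.41).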